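The drawn reaction is `CS(=O)(=O)N1CCC(C(c2ccccc2)(c2ccccc2)[OH:9])CC1.CC(C)[C:4](=O)[n+:8]1ccc(N2CCCC2)cc1.CC(=O)[O-:3]>>CC(C)[C:4](=O)[O:9]C(c1ccccc1)(c1ccccc1)C1CCN(S(C)(=O)=O)CC1.CC(=O)[OH:3].c1c[n:8]ccc1N1CCCC1`. In the substrate, O9 carries H9 and is bonded to a carbon that also bears two phenyl groups and a six-membered ring, whose nitrogen bears a methylsulfonyl group. In the isobutyryl pyrrolidinopyridinium, the carbonyl carbon C4 is bonded to the ring nitrogen N8, which has a positive formal charge, and a pyrrolidine ring stands on the ring carbon opposite N8. The acetate has its negative formal charge on O3. Across the arrow, O9-C4 forms and H9-O3 forms, while C4-N8 breaks and O9-H9 breaks.

What happens here is an acyl transfer from an acyl pyridinium ion to an alcohol, with a carboxylate taking the proton.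

The forecaster was shown the structures, the changing bonds, the method and what was asked, but no number. The forecaster pictured a tight pairing in the gas phase, with acetate close to the hydroxyl group and drawn against the pyridinium ring. The forecaster reasoned that this attraction should raise the barrier. The forecaster argued that the strongly basic bare acetate would make O9 alkoxide-like and would help the attack. The forecaster judged that the pyrrolidino group would stabilise the cation and make it a poorer leaving group. The isobutyryl branch and the two phenyl groups should hinder the approach to C4, and the barrier should be higher than for a small alcohol. The forecaster concluded with a single figure for the barrier. For the geometry, the forecaster expected H9 to sit mostly on O3 at the transition state. The forecaster also expected C4-N8 to be clearly stretched there. Expulsion of the pyridine should be well under way but incomplete, since the strongly electrophilic centre would keep hold of the nitrogen as the oxygen came in.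

Turning to the calculation, gas-phase electronic energy is meant, measured from the reactant-side minimum; in that minimum the molecules lie together as a single complex. Both energies and geometries were obtained with OrbMol v2, a neural network potential. The potential imitates ωB97M-V with def2-TZVPD. Every electronic energy includes a correction from a small network trained on similar steps at the potential's target DFT level.

The calculation assigns this step a 16.1 kcal/mol barrier. The blind forecast of 13.0 kcal/mol for the barrier lies 3.1 kcal/mol under the calculated value. The step as a whole comes with a -24.9 kcal/mol reaction energy, from one end of the path to the other, where the products remain together as one complex. One arrangement and conformer of the partners was followed, and a lower one is not ruled out.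

The geometry begins with the proton. The hydroxyl group shows O9-H9 at 0.99 Å in the path's first minimum, set beside O9-H9 at 1.43 Å in the transition state. The new bond to O3 appears with H9-O3 measuring 1.02 Å at the product end and H9-O3 measuring 1.07 Å in the transition structure. The guess of 1.10 Å for H9-O3 is 0.03 Å longer than the calculated value.

Wiberg bond orders were taken from GFN2-xTB. The two bonds to the proton carry a bond order of 0.62 for H9-O3 at the transition state and a bond order of 0.20 for O9-H9.

The bond between O9 and the carbonyl carbon appears with an O9-C4 separation of 1.34 Å at the path's end. Its computed values for the saddle point are O9-C4 measuring 1.94 Å in the transition state and a bond order of 0.38 for O9-C4.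

The remaining bond, C4-N8, carries a bond order of 0.79 for C4-N8. The calculation gives it C4-N8 measuring 1.47 Å at the reactant end and C4-N8 measuring 1.56 Å at the saddle. The guess of 1.80 Å for C4-N8 is 0.24 Å longer than the calculated value. Zero-point energy is not part of the electronic energies, and a hydrogen moves in this step. The drawing leaves out a hydrogen bond from the former H9 to N8, present at the end. At the end of this path the pyridine has left the carbon; a shallow tetrahedral adduct on the way is not ruled out at the reference level.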